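`N#C[C:5]([CH:1]=[CH2:3])=[CH2:8].C=CC(=O)[CH:6]=[CH2:2]`

The forecaster thought at once of a cycloaddition between an open four-carbon chain and one vinyl arm of a ketone. As drawn, the chain runs C3, C1, C5, C8, with a cyano group on C5. The other molecule offers C6 and C2, and C6 is the carbon joined to the carbonyl carbon. A six-membered ring results.

What would the climb cost? The forecaster reasoned that the cyano group pulls electrons out of the chain and that the ketone pulls electrons out of the vinyl arm. It reasoned that two partners of this kind would be poorly matched. The barrier was therefore expected to stand above that of a plain chain with an enone.

Which new bond would be the tighter one? The forecaster argued that C2 would be the electron-poor end of the vinyl arm and would bond more tightly to C8. The carbon next to the carbonyl was expected to trail. The forecaster concluded that C8-C2 should be the shorter contact and that C3-C6 should be the longer one.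

Where on the path would the saddle point sit? The forecaster judged that both contacts would still be some way from single bonds and that the double bonds would be only partly given up. It expected a central transition state.

Now to the calculation, and the names come before anything else: partner A is `[CH2:3]=[CH:1][C:5](=[CH2:8])C#N`, which bears C1, C3, C5 and C8, and partner B is `C=CC(=O)[CH:6]=[CH2:2]`, which bears C2 and C6. The reacting atoms form a ring of six atoms at the saddle point, in the exo arrangement with the ketone's carbonyl group s-cis to the reacting C6-C2 double bond, and the path runs in one stage.

How long is the contact at the carbonyl side? The optimised structure has a C3-C6 distance of 2.61 Å at the transition state. On this distance, the forecast of 2.45 Å for C3-C6 came out 0.16 Å too short.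

What of the other contact? The same structure shows a C8-C2 distance of 2.05 Å. The forecast of 2.15 Å for C8-C2 came out 0.10 Å too long, which counts as a hit. The motion across the saddle point has a single imaginary frequency of 423i cm-1, and C8-C2 makes up 79% of the stretching of the two forming bonds in the imaginary mode.

How high is the climb? A convention is needed here: unless something else is named, an energy here is an electronic energy at ωB97M-V/def2-TZVP on geometries from B3LYP-D3(BJ)/def2-SVP in the gas phase, and a barrier is counted from the separated molecules. At the level of the geometry the splitting into parts is available, and the 15.9 kcal/mol of electronic energy to distort partner A, the 8.2 kcal/mol of electronic energy to distort partner B and the electronic interaction energy of -17.3 kcal/mol between them add up to the barrier of 6.8 kcal/mol in electronic energy above the separated molecules at B3LYP-D3(BJ)/def2-SVP in the gas phase. The calculation then finds a barrier of 14.2 kcal/mol in electronic energy above the separated molecules at ωB97M-V/def2-TZVP//B3LYP-D3(BJ)/def2-SVP in the gas phase. As for the height, the blind forecast of 21.0 kcal/mol for the barrier in electronic energy above the separated molecules at ωB97M-V/def2-TZVP//B3LYP-D3(BJ)/def2-SVP in the gas phase came out 6.8 kcal/mol too high. The product side is reached with a reaction energy in electronic energy between the separate, relaxed molecules of the two sides at ωB97M-V/def2-TZVP//B3LYP-D3(BJ)/def2-SVP in the gas phase that comes to -49.2 kcal/mol.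

How far have the bonds come at the saddle point? One more convention: charges are IAO charges and bond orders are Wiberg bond orders in the IAO basis, at B3LYP-D3(BJ)/def2-SVP. For the contact at C6, C3-C6 stands at 21% of its change in bond order at the transition state, and for its companion C8-C2 stands at 45% of its change in bond order. The average is also available: on average the two forming bonds stand at 33% of their change in bond order. Within the chain the calculation gives a C3-C1 bond order of 1.64 and a C1-C5 bond order of 1.26. Concerning the place of the saddle point on the path, the blind forecast that the transition state would be central does not hold: this is an early transition state.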